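The case pairs a diazo compound with a terminal alkyne, and the drawn structures already fix a good deal. In `COC(=O)[CH:6]=[N+:9]=[N-:7]` the carbon C6 carries a hydrogen and a methyl ester group and is bonded to the central nitrogen N9, which bears the formal positive charge; the terminal nitrogen N7 bears the formal negative charge. In `COB(OC)[C:2]#[CH:8]` the alkyne carbon C2 carries a boron atom with two methoxy groups, while C8 carries only a hydrogen. The product `COB(OC)[C:2]1=[CH:8][C@@H:6](C(=O)OC)[N:9]=[N:7]1` is a five-membered ring in which C6 is joined to C8 and N7 to C2, so the ester-bearing carbon ends up next to the unsubstituted alkyne carbon and the boron substituent next to nitrogen.

Two bonds form: C6-C8 is a new bond, and N7-C2 is a new bond as well. Within the partners, C6-N9 drops to a single bond and C8-C2 drops to a double bond. The reacting atoms C6, N9, N7, C2 and C8 make up a ring of five atoms at the transition state, with the ester carbonyl group turned s-trans to the C6-N9 bond.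

The drawings leave several things open. Where on the path does the transition state lie? How long are the two new bonds there, and how high is the energy? Do the two new bonds change together or one after the other?

Two conventions are needed for what comes next. Throughout, by bond order is meant the Wiberg bond order in the IAO basis. In addition, energies are given in electronic energy at B3LYP-D3(BJ)/def2-SVP in the gas phase, unless something else is named, and a barrier is counted from the complex of the two partners.

The place to look is the top of the profile, and in particular the two gaps between the partners, one at the carbon end of the diazo unit and one at its terminal nitrogen. In the calculation, 31% into the stretch of the path in which the bonds change, the electronic energy at B3LYP-D3(BJ)/def2-SVP in the gas phase stands at 19.4 kcal/mol above the complex of the two partners; C6-C8 is 2.06 Å long (bond order 0.40), N7-C2 is 2.42 Å long (0.24). For the location of the saddle point, the transition state lies at 31% of the stretch of the path in which the bonds change. The height of this point corresponds to a barrier of 19.4 kcal/mol in electronic energy above the complex of the two partners at B3LYP-D3(BJ)/def2-SVP in the gas phase. A single-point energy on the same geometry yields a barrier of 21.5 kcal/mol in electronic energy above the complex of the two partners at ωB97M-V/def2-TZVP//B3LYP-D3(BJ)/def2-SVP in the gas phase.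

The question of sequence concerns the whole path and is settled by following the bond orders along it. As for that sequence, along the path C6-C8 changes before N7-C2.

What remains is the product end, where the ring is closed and both contacts can be inspected as ordinary bonds of the heterocycle. At the end of the computed path, 100% into the stretch of the path in which the bonds change, the electronic energy at B3LYP-D3(BJ)/def2-SVP in the gas phase stands at 22.8 kcal/mol below the complex of the two partners; C6-C8 is 1.52 Å long (bond order 0.99), N7-C2 is 1.52 Å long (1.00).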